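`C[N+:5](C)([C@@H:7](c1ccccc1Cl)[CH:4]=[CH2:9])[O-:1]>>C[N:5](C)[O:1][CH2:9]/[CH:4]=[CH:7]/c1ccccc1Cl`

`COC(OC)[C@H:7]([CH:4]=[CH2:9])[N+:5](C)(C)[O-:1]>>COC(OC)/[CH:7]=[CH:4]/[CH2:9][O:1][N:5](C)C`

The pair shown is made of two reactions of a single class: each time, from left to right as drawn, a [2,3]-Meisenheimer rearrangement of an allylic amine oxide.

The 2-chlorophenyl member and the dimethoxymethyl member share one reacting core: N5 with its two methyl groups, O1 on N5, and the three-carbon chain C7, C4, C9. On the left-hand side of each reaction stands the amine oxide. N5 carries a formal positive charge, O1 a formal negative charge, and N5 is bonded to the stereocentre C7. C4 and C9 are the two carbons of a terminal alkene on C7. On the right-hand side stands a neutral molecule, with no formal charge on N5 or O1. Here C9-O1 is a new bond, and C7-N5 is gone. C4-C7 rises to a double bond, and C9-C4 drops to a single bond. C7 is no stereocentre on this side.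

The one group that changes is the substituent on C7. In the 2-chlorophenyl member it is a benzene ring with chlorine on the ring carbon next to the point of attachment. In the dimethoxymethyl member it is a carbon carrying two methoxy groups. On both sides of each reaction, this group sits directly on C7, an atom whose bonds change.

A reaction energy is, for both members, the difference between the reactant and the product, each at its lowest located minimum, left-hand side subtracted from right-hand side; the four reaction energies are computed at B3LYP-D3(BJ)/def2-SVP for the gas phase; the four numbers rest on the structures optimised at B3LYP-D3(BJ)/def2-SVP, on which the harmonic frequencies are computed at the same level; a difference of 1.0 kcal/mol or less is too close to call; above that, the lower reaction energy is the more negative or less positive one; the conditions behind a free energy are an ideal gas at 1 atm for each molecule, and 298.15 K.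

In electronic energy, -16.7 kcal/mol is computed as the reaction energy of the 2-chlorophenyl member, -14.2 kcal/mol as that of the dimethoxymethyl member; the 2-chlorophenyl member's reaction energy is the lower of the two, by 2.5 kcal/mol.

In free energy the 2-chlorophenyl member shows a reaction energy of -18.8 kcal/mol, the dimethoxymethyl member one of -16.0 kcal/mol; the 2-chlorophenyl member's reaction energy is the lower of the two, by 2.8 kcal/mol.

The dimethoxymethyl member's reaction energy less the 2-chlorophenyl member's equals the energy of an exchange on paper, in which the dimethoxymethyl member's reaction runs forwards and the 2-chlorophenyl member's backwards.

From electronic energy to free energy, -2.1 kcal/mol is the shift of the 2-chlorophenyl member's reaction energy and -1.8 kcal/mol that of the dimethoxymethyl member's; the difference between the two changes by 0.3 kcal/mol, from +2.5 kcal/mol to +2.8 kcal/mol.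

The count for this class covers 128 pairs built from 81 reactions: by size, reaction energies shift by 1.8 kcal/mol in the median and differences change by 0.4 kcal/mol; eight in ten differences change by no more than 0.8 kcal/mol; ranking is possible in electronic energy for 81 pairs: in free energy the ranking comes out the same in 70, opposite in none, too close to call in 11; this pair is one of the pairs counted for the class.

Looking ahead to the next pair of this class, the difference in electronic energy serves as the estimate in free energy, to within 0.8 kcal/mol eight times out of ten; the lower member stays the lower in 70 of 81 pairs that can be ranked; a difference changes by 0.4 kcal/mol in the median, a reaction energy on its own shifts by 1.8 kcal/mol: at least twice as much; the 0.8 kcal/mol reflects how the differences scatter, not how accurate the harmonic treatment is.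

Held against that rule, this pair's difference changes by 0.3 kcal/mol, within the rule's 0.8 kcal/mol; in electronic energy as in free energy, the lower reaction energy belongs to the 2-chlorophenyl member.

How often such an estimate holds was counted on some computed cases of the class; for further cases it may hold less often.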